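`FC(F)(F)[C:6]1=[N:7][C@H:2](F)[CH2:4]1>>FC(F)(F)[C:6](=[CH2:4])/[N:7]=[CH:2]/F`

`CO[C@H:2]1[CH2:4][C:6](C(F)(F)F)=[N:7]1>>CO/[CH:2]=[N:7]/[C:6](C(F)(F)F)=[CH2:4]`

Read from left to right, both reactions drawn here are of one class: each is a four-electron ring opening of a 1-azetine.

One thing separates the two structures: the group on C2, a fluorine atom in the fluoro member and a methoxy group, attached through its oxygen, in the methoxy member. Everything else in the two starting materials is alike. Each is a four-membered ring built from C2, C4, C6 and N7. C2 carries a hydrogen and the varied group, and it is bonded to N7 and to C4. C4 is a methylene. C6 bears a trifluoromethyl group and is joined to N7 by the ring's double bond. The drawn change is the same in both members. C4-C2 breaks, which opens the ring, and no bond forms. C6-N7 drops to a single bond, while C4-C6 and N7-C2 each rise to a double bond. The varied group stands directly on a reacting atom: C2 is one end of the bond that breaks. Each product is an open chain with C4, C6, N7 and C2 in a row. C4 is a methylene end, C6 keeps the trifluoromethyl group, and C2 at the other end carries hydrogen and the varied group.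

A gap is called only where it is larger than 1.0 kcal/mol; the zero of both barriers is the reactant at its lowest located minimum; the numbers compared are electronic energies in the gas phase; one set of geometries, from B3LYP-D3(BJ)/def2-SVP, serves both levels. At B3LYP/def2-SVP the barrier is 26.8 kcal/mol for the fluoro member and 22.0 kcal/mol for the methoxy member, a gap of 4.8 kcal/mol with the methoxy member as the lower. The fluoro member comes to a barrier of 26.6 kcal/mol at B3LYP-D3(BJ)/def2-SVP, the methoxy member to one of 21.5 kcal/mol: the two lie 5.1 kcal/mol apart, and the methoxy member has the lower barrier. The change from B3LYP/def2-SVP to B3LYP-D3(BJ)/def2-SVP moves the fluoro member's barrier by -0.2 kcal/mol and the methoxy member's by -0.5 kcal/mol; with its sign, as the methoxy member's barrier less the fluoro member's, the gap reads -4.8 kcal/mol and then -5.1 kcal/mol: a move of 0.3 kcal/mol. Over 399 counted pairs, made of 336 reactions of this class, a single barrier moves by a median of 0.3 kcal/mol, the gap of a pair by a median of 0.2 kcal/mol, signs left aside; eight of ten gaps keep within 0.8 kcal/mol; among the 266 pairs with a called gap at B3LYP/def2-SVP the order is the same at B3LYP-D3(BJ)/def2-SVP for 254, the other way round for none and too close to call for 12; the count holds this pair too. Where a further pair of the class comes in, carry the gap over from B3LYP/def2-SVP to B3LYP-D3(BJ)/def2-SVP unchanged and allow 0.8 kcal/mol, which covers eight cases of ten; a single barrier moves further, though by less than twice as much: 0.3 kcal/mol in the median against 0.2 kcal/mol; what is counted is how the change of level carries through a pair, not the error of either level. For this pair the gap's move is 0.3 kcal/mol: within the 0.8 kcal/mol of eight in ten; the pair's order holds: the methoxy member has the lower barrier at B3LYP/def2-SVP and at B3LYP-D3(BJ)/def2-SVP.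

How often such an estimate holds was counted on some computed cases of the class; for further cases it may hold less often.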